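`C[C:5](=[O:3])[O:7][C@:8](C)(c1ccccc1)[CH3:9]`

Let's begin at C8 on the board. C8 carries a methyl group, a phenyl ring, the methyl carbon C9 and the oxygen O7. O7 is joined to the carbonyl carbon C5, and C5 bears the carbonyl oxygen O3 and a further methyl group. One of the hydrogens on C9 is H9, and that is the atom we want to follow. The whole step as drawn is `C[C:5](=[O:3])[O:7][C@:8](C)(c1ccccc1)[CH3:9]>>C[C:5]([OH:3])=[O:7].C[C:8](c1ccccc1)=[CH2:9]`.

As drawn, from left to right, this step is an ester pyrolysis (syn elimination of an acid from a carboxylic or carbonic ester).

We read off the drawing that H9-O3 forms, and that H9-C9 and C8-O7 break. Along with those, C9-C8 rises to a double bond, O7-C5 rises to a double bond and C5-O3 drops to a single bond. At the transition state O3, C5, O7, C8, C9 and H9 form a ring of six atoms.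

What would one expect from these structures alone? The forecaster reasoned that the step should run in a single stage with no intermediate. It argued that positive character at C8 should be easy to develop, because the alkyl groups and the phenyl ring would stabilise it. C8-O7 would then change before H9-O3, and H9 should move to O3 only once C8 had become electron poor. The forecaster judged that the transition state would be central. The forecaster expected a barrier below that of an unactivated acetate, because the tertiary benzylic carbon should ease the elimination.

Now we walk along the path. What follows is electronic energy at B3LYP-D3(BJ)/def2-SVP in the gas phase wherever nothing else is named, with each barrier counted from the minimum at the reactant end of the path. The charges are IAO charges and the bond orders are of Wiberg's kind, in the IAO basis.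

Take C8-O7 and the two contacts of H9: 2% into the stretch of the path in which the bonds change, the electronic energy at B3LYP-D3(BJ)/def2-SVP in the gas phase stands at 14.7 kcal/mol above the minimum at the reactant end of the path; H9-O3 is 1.96 Å long (bond order 0.03), H9-C9 is 1.09 Å long (0.91), C8-O7 is 1.60 Å long (0.79).

Where does the transition state lie? The transition state comes at 69% of the stretch of the path in which the bonds change. The blind forecast that the transition state would be central holds: judged by how far the bond changes have come at the transition state, 51% on average (under 40% early, over 60% late), the transition state is central; the per cent of the stretch says where it lies on the way, which is another measure.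

For the height of this saddle point, the calculation gives a barrier of 44.3 kcal/mol in electronic energy above the minimum at the reactant end of the path at ωB97M-V/def2-TZVP//B3LYP-D3(BJ)/def2-SVP in the gas phase. Right beside it stands a barrier of 37.9 kcal/mol in electronic energy above the minimum at the reactant end of the path at B3LYP-D3(BJ)/def2-SVP in the gas phase. The blind forecast of 36.0 kcal/mol for the barrier in electronic energy above the minimum at the reactant end of the path at B3LYP-D3(BJ)/def2-SVP in the gas phase came out 1.9 kcal/mol too low, which counts as a hit.

On the form of the profile, the blind forecast that the path would run in one stage holds: the path has a single stage.

Do H9-C9 and H9-O3 move as a pair, or one after the other? Along the path H9-C9 and H9-O3 change together.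

And where does C8-O7 stand against H9-O3 in the sequence? The blind forecast that C8-O7 would change before H9-O3 along the path has the numbers leaning in its favour: they put C8-O7 ahead, though not by enough on every measure for a firm call.

Now H9-C9, H9-O3 and C8-O7 once more: 74% into the stretch of the path in which the bonds change, the electronic energy at B3LYP-D3(BJ)/def2-SVP in the gas phase stands at 36.7 kcal/mol above the minimum at the reactant end of the path; H9-O3 is 1.29 Å long (bond order 0.42), H9-C9 is 1.36 Å long (0.42), C8-O7 is 2.25 Å long (0.14).

The point at 74% of that stretch is not the path's end: its energy stands 29.3 kcal/mol above the minimum at the product end of the path. For the step as a whole we have a reaction energy in electronic energy between the minima at the two ends of the path at B3LYP-D3(BJ)/def2-SVP in the gas phase that comes to 7.4 kcal/mol.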